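Notes to self on the amide plus enol ether exchange. What the forecaster could see: the two drawn reactants, the drawn product, the list of bonds that change, and the level and medium that would be used. What it could not see: any energy, any length, any bond order from the calculation. The whole step reads `C[C:1](N)=[O:5].C=[CH:6][O:4]C>>C=[CH:6][O:5][C:1](C)(N)[O:4]C`.

Naming, to keep it straight: partner A is `C[C:1](N)=[O:5]`, which bears C1 and O5, and partner B is `C=[CH:6][O:4]C`, which bears O4 and C6. Read off the drawings, O4-C1 forms, C6-O5 forms and C6-O4 breaks. The carbonyl bond C1-O5 drops to a single bond. The vinyl group therefore changes hands from one oxygen to the other, and the methoxy oxygen ends up on the former carbonyl carbon, which in the product carries a methyl group, an amino group and two oxygens. The reacting atoms C1, O5, C6 and O4 form a ring of four atoms at the transition state.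

Now the forecast, shortened. The forecaster pictured a four-centre swap with no catalyst, and it reasoned that such a reshuffle should be intrinsically costly. The forecaster thought the amino group on C1 would make O5 a good nucleophilic centre, but that it would also make C1 a poor electrophile. The forecaster argued that cutting a bond to a vinylic carbon while attaching to such a carbonyl carbon would leave little room for charge stabilisation, so the barrier was expected to be high. On thermodynamics, the forecaster judged that the lost carbonyl pi bond would be only partly repaid by the two new single bonds. The step was expected to come out roughly thermoneutral to mildly uphill, so the transition state should sit in the middle of the path. Both forming bonds were expected to be already shortened there, and the forecaster guessed O4-C1 to be the shorter of the two.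

Over to the calculation, geometry before energy. For the bond to the carbonyl carbon, the optimised saddle point has O4-C1 at 1.91 Å at the transition state, against O4-C1 at 1.42 Å at the product end of the path. The blind forecast of 1.85 Å for O4-C1 at the transition state came out 0.06 Å too short, which counts as a hit. The other new bond, the one that hands the vinyl carbon to the amide oxygen, shows C6-O5 at 1.66 Å, and it ends as C6-O5 at 1.36 Å at the product end of the path. Regarding this second distance, the blind forecast of 1.95 Å for C6-O5 at the transition state came out 0.29 Å too long. Setting the two side by side, C6-O5 at the transition state, 1.66 Å, is shorter than O4-C1, 1.91 Å. The forecaster's guess that O4-C1 would be the shorter of the two does not hold. The breaking bond starts from C6-O4 at 1.35 Å at the reactant end of the path and stands as C6-O4 at 1.70 Å at the transition state.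

Where along the path does the saddle point lie? A convention is needed for that: by bond order is meant the Wiberg bond order in the IAO basis, by charge the IAO charge, at B3LYP-D3(BJ)/def2-SVP. Bond by bond, O4-C1 has covered 37% of the way to its product bond order at the transition state, and C6-O5 has covered 56% of the way to its product bond order. For the breaking bond, C6-O4 has covered 47% of the way to its product bond order. Averaged, the three forming and breaking bonds have made 46% of their change in bond order on average, and the calculation attaches a synchronicity of 0.89 at the transition state. Also worth noting: the path runs in one stage. On the position of the saddle point, the blind forecast that the transition state would be central holds: the transition state is central.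

Charge flow between the two molecules, for later reference: partner A has given up 0.18 e of charge at the transition state.

Now the energies. Convention for these notes: energies are given in electronic energy at M06-2X/def2-TZVP//B3LYP-D3(BJ)/def2-SVP in the gas phase, unless something else is named, and a barrier is counted from the separated molecules. I want to know where the cost sits before writing down the final height, and the split into distortion and interaction speaks to that. In this split, the 12.6 kcal/mol of electronic energy to distort partner A, the 52.7 kcal/mol of electronic energy to distort partner B and the electronic interaction energy of -1.4 kcal/mol between them add up to the barrier of 63.9 kcal/mol in electronic energy above the separated molecules at B3LYP-D3(BJ)/def2-SVP in the gas phase. Comparing the two molecules, the electronic distortion energy of partner B at B3LYP-D3(BJ)/def2-SVP in the gas phase, 52.7 kcal/mol, is larger than that of partner A, 12.6 kcal/mol. Another functional on the same geometries yields a barrier of 67.1 kcal/mol in electronic energy above the separated molecules at ωB97M-V/def2-TZVP//B3LYP-D3(BJ)/def2-SVP in the gas phase. The reference number for these notes is a barrier of 69.5 kcal/mol in electronic energy above the separated molecules at M06-2X/def2-TZVP//B3LYP-D3(BJ)/def2-SVP in the gas phase. As to the height of the climb, the blind forecast of 48.0 kcal/mol for the barrier in electronic energy above the separated molecules at M06-2X/def2-TZVP//B3LYP-D3(BJ)/def2-SVP in the gas phase came out 21.5 kcal/mol too low.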